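Start with the groups, and read them straight off the drawing: `[N-:1]=[N+:9]=[O:7].CC(C)N1C(=O)[CH:2]=[CH:4]C1=O>>CC(C)N1C(=O)[C@@H:2]2[O:7][N:9]=[N:1][C@@H:4]2C1=O`. What sits on the two alkene carbons? C2 and C4 each carry one hydrogen, and each is bonded to a carbonyl carbon of a five-membered imide ring whose nitrogen bears an isopropyl group.

As drawn, from left to right, this step is a 1,3-dipolar cycloaddition of nitrous oxide to an alkene.

What do you have on the left? Two molecules. The small one is a chain of three atoms, N1, N9 and O7, drawn with a negative charge on N1 and a positive charge on N9. The other is the imide, with the double bond C2-C4 inside its ring. And on the right? One bicyclic molecule, with no formal charges drawn. Which bonds are new? Two bonds form: O7-C2 and N1-C4. Which are gone? Nothing breaks outright in the drawing. C2-C4 drops to a single bond. O7-N9 drops to a single bond as well. Where does that leave the atoms? The new ring has five members, C2, O7, N9, N1 and C4, and it shares the edge C2-C4 with the imide ring. Both C2 and C4 are drawn as stereocentres in the product.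

Each reaction energy is taken between the separate, relaxed molecules of the two sides; all energies are electronic energies in the gas phase; one set of geometries, optimised at B3LYP-D3(BJ)/def2-SVP, serves both levels. This step's reaction energy is 1.4 kcal/mol at B3LYP/def2-SVP and -3.3 kcal/mol at B3LYP-D3(BJ)/def2-SVP: the reaction energy shifts by -4.7 kcal/mol; the two levels give the reaction energy opposite signs. For this class (152 counted steps), the shift has a median of -5.1 kcal/mol, eight of ten from -6.3 kcal/mol to -3.9 kcal/mol; this step, one of those counted, lies inside that span. For a further step of this class, the reaction energy at B3LYP-D3(BJ)/def2-SVP is estimated as the one at B3LYP/def2-SVP less 5.1 kcal/mol; 1.2 kcal/mol is the margin, as far as that span reaches from the median; such a margin covers the move from one level to the other and says nothing of the error left at the second. Worked on this step, 1.4 kcal/mol less 5.1 kcal/mol makes -3.7 kcal/mol; at B3LYP-D3(BJ)/def2-SVP the calculation gives -3.3 kcal/mol, a gap of 0.4 kcal/mol, inside the margin.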